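Start with what the forecaster had in front of it: the structures, the bonds that change, the level, the medium and the question. What did it lack? Every number from the calculation: it had no energy, no length and no bond order. You can stand in the same place. Look at the reaction as drawn: `Cl/[CH:3]=[CH:9]/[CH:4]=[CH2:5].CC(C)C(=O)[CH:8]=[CH2:2]>>CC(C)C(=O)[C@H:8]1[CH2:5][CH:4]=[CH:9][C@H:3](Cl)[CH2:2]1`.

The step drawn here, read from left to right, is a Diels-Alder reaction.

Partner A is `[CH2:5]=[CH:4]/[CH:9]=[CH:3]/Cl`, which bears C3, C4, C5 and C9, and partner B is `[CH2:2]=[CH:8]C(=O)C(C)C`, which bears C2 and C8. What can you read off the drawing? Partner A is a chain of four carbons running C3, C9, C4, C5, with the chlorine on C3 and a bare methylene end at C5. Partner B has the double bond C8-C2, with the ketone group on C8 and a methylene end at C2. Two bonds form, C5-C8 and C3-C2. In the same step C4-C9 rises to a double bond, while C5-C4, C9-C3 and C8-C2 each drop to a single bond. Walk round the new ring of the product, through C8, C5, C4, C9, C3 and C2, and you count six members. The path in question is the exo one, with the ketone's carbonyl group s-cis to the double bond C8-C2.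

What would somebody make of this with no computer at hand? The forecaster reasoned that the chlorine would polarize partner A and give C5 the larger coefficient. It concluded that C5 would be the more nucleophilic end of partner A. C8 should be the less electrophilic end of partner B since it bears the carbonyl. The forecaster inferred that C5-C8 would be shorter than C3-C2 at the transition state. It judged that the transition state would be early. The forecaster pictured an uncatalysed step between a moderately activated partner B and a halogenated partner A, and it guessed a figure for the barrier from that.

Now leave the forecast behind and turn to the calculation. How high is the climb? Any energy needs its terms. Here the level is ωB97M-V/def2-TZVP//B3LYP-D3(BJ)/def2-SVP in the gas phase, energies are told in electronic energy and a barrier is measured from the separated molecules, save where something else is named. Five values come next, and the last is the one to keep in mind. Keeping the structures of the saddle point and of the minima on both sides as B3LYP-D3(BJ)/def2-SVP gave them, the barrier in electronic energy above the separated molecules in the gas phase is 9.6 kcal/mol at B3LYP-D3(BJ)/def2-SVP, 12.2 kcal/mol at M06-2X/6-31G(d), 15.4 kcal/mol at M06-2X/def2-TZVP, 17.4 kcal/mol at ωB97X-D/def2-TZVP and 16.2 kcal/mol at ωB97M-V/def2-TZVP. The blind forecast of 21.0 kcal/mol for the barrier in electronic energy above the separated molecules at ωB97M-V/def2-TZVP//B3LYP-D3(BJ)/def2-SVP in the gas phase came out 4.8 kcal/mol too high.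

Where does the path end up? The step closes with a reaction energy of -48.9 kcal/mol between the separate, relaxed molecules of the two sides, in electronic energy at ωB97M-V/def2-TZVP//B3LYP-D3(BJ)/def2-SVP in the gas phase. Does anything stand between the two ends besides the saddle point? The path runs in one stage.

What does the saddle point ask of each molecule? The electronic distortion energy of partner B at B3LYP-D3(BJ)/def2-SVP in the gas phase, 8.8 kcal/mol, is smaller than that of partner A, 18.8 kcal/mol. Set against these costs is an electronic interaction energy of -17.9 kcal/mol between the two distorted partners at the transition state at B3LYP-D3(BJ)/def2-SVP in the gas phase.

Now take the two new bonds one at a time, beginning with the bond at the methylene end of partner A. The optimised structure has C5-C8 measuring 2.42 Å at the transition state. The forecast of 2.18 Å for C5-C8 came out 0.24 Å too short.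

Turn to the bond at the chlorine-bearing carbon. Here the saddle point shows C3-C2 measuring 2.10 Å. The forecast of 2.30 Å for C3-C2 came out 0.20 Å too long.

For scale, the finished bonds show C5-C8 measuring 1.54 Å at the product end of the path and C3-C2 measuring 1.53 Å.

How far have the two new bonds come at the saddle point? You need one more definition for that: by bond order is meant the Wiberg bond order in the IAO basis, by charge the IAO charge, at B3LYP-D3(BJ)/def2-SVP. The saddle point carries a bond order of 0.28 for C5-C8 at the transition state and a bond order of 0.43 for C3-C2. Along the old chain of partner A you find a bond order of 1.37 for C4-C9, a bond order of 1.56 for C5-C4 and a bond order of 1.43 for C9-C3. The double bond of partner B stands at a bond order of 1.46 for C8-C2.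

Put those orders on a scale from start to finish. C5-C8 has covered 28% of the way to its product bond order, and C3-C2 has covered 42% of the way to its product bond order. On average the two forming bonds stand at 35% of their change in bond order. The two bonds are tied together by a synchronicity of 0.80 at the transition state. The blind forecast that the transition state would be early holds: the transition state is early.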